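Bonds to make and break in `C[Si](C)(C)[C-:2]([CH:5]=[CH2:3])[N+:7]#[C:1]C>>C[Si](C)(C)[C:2]1=[CH:5][CH2:3][C:1](C)=[N:7]1`: one to make, C1-C3, and none to break outright, with C2-C5, C1-N7 and C5-C3 changing order as drawn and C2-N7 drawn single on both sides. The step drawn here, read from left to right, is a 1,5-electrocyclisation of a C-vinyl nitrile ylide.

Reading the reactant `[CH2:3]=[CH:5][C-:2]([N+:7]#[C:1]C)[Si](C)(C)C` along its chain: C3 is a methylene end, double-bonded to C5, which carries one hydrogen. C5 is attached to C2, the carbon with the formal negative charge, and C2 also carries the trimethylsilyl group. C2 is attached to N7, which has the formal positive charge, and N7 is triple-bonded to C1. C1 has one further neighbour, a methyl group. So the chain runs C3, C5, C2, N7, C1, with the silyl-bearing carbon at its middle and C3 and C1 as its two ends.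

Now the changes as drawn. C1-C3 forms between those two ends and closes the chain into a ring. C5-C3 drops to a single bond, C2-C5 rises to a double bond, and C1-N7 drops from triple to double. Nothing leaves and nothing arrives, and no hydrogen moves from one atom to another: reactant and product are isomers.

The product `C[C:1]1=[N:7][C:2]([Si](C)(C)C)=[CH:5][CH2:3]1` is a five-membered ring, neutral as drawn, with no formal charge left on C2 or N7. C3 is now a ring methylene, C1 bears the methyl group beside its double bond to N7, and C2 keeps the trimethylsilyl group.

Electronic energies in the gas phase, barriers from the reactant at its lowest located minimum; both levels on geometries from B3LYP-D3(BJ)/def2-SVP. 14.8 kcal/mol at B3LYP/def2-SVP, 14.9 kcal/mol at B3LYP-D3(BJ)/def2-SVP: this step's barrier moves by +0.1 kcal/mol between the two. That move has a median of -0.8 kcal/mol in its class (66 steps computed alike) and runs from -1.5 kcal/mol to -0.2 kcal/mol in eight of ten: this step lies over the upper end of that span. Add the class's median to a barrier at B3LYP/def2-SVP: in eight of ten or more of these steps the sum lay within 0.7 kcal/mol of the barrier at B3LYP-D3(BJ)/def2-SVP; on a next step of the class allow for as much. For this step the sum did not come within the allowance: 14.0 kcal/mol, 0.9 kcal/mol from its barrier at B3LYP-D3(BJ)/def2-SVP; taken as it is, the barrier at B3LYP/def2-SVP misses that at B3LYP-D3(BJ)/def2-SVP by 0.1 kcal/mol; this step is itself among the 66 steps counted.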